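We put the reaction on the board as drawn: `O[C:5](O)=[O:6].C/[N:8]=[CH:3]\O>>C[N:8]1[O:6][C:5](O)(O)[CH:3]1O`. Which of the two new bonds has come furthest at the transition state, the one between the carbonyl carbon of carbonic acid and the imine carbon, or the one between the carbonyl oxygen and the imine nitrogen?

One partner is carbonic acid, `O[C:5](O)=[O:6]`, the other an imine with a methyl group on nitrogen and a hydroxyl group on carbon, `C/[N:8]=[CH:3]\O`. The product `C[N:8]1[O:6][C:5](O)(O)[CH:3]1O` is a saturated ring of four atoms. C3-C5 forms and N8-O6 forms. For the starting point, where the path begins, the two partners lie side by side in one complex.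

Bond by bond, the Wiberg order (IAO basis, at B3LYP-D3(BJ)/def2-SVP) at the reactant end of the path, then at the transition state, then at the product end: C3-C5 0.00, 0.58, 0.91; N8-O6 0.00, 0.35, 0.93; C3-N8 1.83, 1.20, 0.93; C5-O6 1.66, 1.16, 0.92.

C3-C5 joins the hydroxyl-bearing imine carbon to the carbon of carbonic acid, N8-O6 joins the methyl-bearing nitrogen to the former carbonyl oxygen, and in the calculation of the bonds that form or break, C3-C5, which forms, has come furthest at the transition state, 63% of its change in bond order, and N8-O6, which forms, least, 38%. The transition state has a single imaginary frequency of 1084i cm-1; of the stretching of the two forming bonds in that mode C3-C5 makes up the largest share, 71%.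

The IAO charges on the labelled atoms, at B3LYP-D3(BJ)/def2-SVP, in e, again at the reactant end of the path, the transition state and the product end: C3 0.22, 0.08, 0.15; N8 -0.28, -0.06, -0.12; O6 -0.54, -0.61, -0.38; C5 0.67, 0.64, 0.55.

C3 is the imine carbon, with a hydrogen and a hydroxyl group on it and N8 next to it; among the labelled atoms C3 has become more negative by 0.14 e on the way to the transition state, more than any other. N8 is the ring nitrogen of the product, with its methyl group and C3 as neighbours in the imine, and the largest shift toward positive charge among the labelled atoms on the way to the transition state is N8's: 0.22 e. Reactant end of the path, transition state, product end: in that order, the sum of the Wiberg orders of the changing bonds that end at one atom: C3 (C3-C5 and C3-N8): 1.83, 1.78, 1.84, all three within 0.10 of each other; N8 (N8-O6 and C3-N8): 1.83, 1.55, 1.86, the transition state's the lowest of the three.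

For closing this ring of two carbons, one nitrogen and one oxygen, we have from the calculation a barrier of 91.7 kcal/mol in electronic energy above the separated molecules at ωB97M-V/def2-TZVP//B3LYP-D3(BJ)/def2-SVP in the gas phase.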